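In the labelled reactant `O=[C:3]1[CH:9]=[C:4](F)[C@@H:6]1F`, a four-membered ring of the carbons C3, C9, C4 and C6 carries two fluorines, one on C4 and one on C6, and C3 bears a carbonyl oxygen outside the ring. The step as drawn is `O=[C:3]1[CH:9]=[C:4](F)[C@@H:6]1F>>O=[C:3]=[CH:9]/[C:4](F)=[CH:6]/F`. The step drawn here, read from left to right, is an electrocyclic ring opening of a cyclobutenone to a vinylketene. In the reactant, C3 is joined to C9 and C6 and bears neither hydrogen nor fluorine. C9 bears one hydrogen and is doubly bonded to C4. C4 bears its fluorine and is joined to C6. C6 is the saturated ring carbon: it bears one hydrogen and one fluorine, is joined to C3 and C4, and is drawn as a stereocentre. Each fluorine stands on a reacting atom, one on a carbon of the ring double bond and the other on the saturated carbon next to it. All four ring bonds change. C3-C6 breaks, and it is the one bond lost; no new bond forms between atoms that were apart. C3-C9 rises to a double bond, C4-C6 rises to a double bond, and C9-C4 drops to a single bond. The carbon-oxygen bond stands unchanged in both drawings. The product `O=[C:3]=[CH:9]/[C:4](F)=[CH:6]/F` is an open chain: C3 now bears the oxygen and a double bond to C9, and C6 ends the chain with one hydrogen and one fluorine, no longer a stereocentre, its new double bond to C4 drawn with C9 and the fluorine of C6 on opposite sides. B3LYP-D3(BJ)/def2-SVP, gas phase, for energies, geometries and harmonic frequencies alike; in this class one molecule passes through the saddle point, and both barriers count from the reactant at its lowest located minimum. Added here is the change in zero-point energy, the energy that a molecule's vibrations keep even at absolute zero. This reaction's barrier: 20.5 kcal/mol in electronic energy, 19.0 kcal/mol with zero-point energy; the correction is -1.5 kcal/mol. 606 reactions counted for the class: a median correction of -1.7 kcal/mol, four in five between -1.9 kcal/mol and -1.5 kcal/mol. What to try on a further reaction of the class: take off 1.7 kcal/mol, allow a margin of 0.2 kcal/mol; at least four cases in five stayed inside that. What the median correction gives here, 18.8 kcal/mol, misses the computed 19.0 kcal/mol by 0.2 kcal/mol: inside the margin.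

How often such an estimate holds was counted on some computed cases of the class; for further cases it may hold less often.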